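`C[CH:9]=[N+:6]=[N-:3].CCO[C:7]1=[CH:8]CCC1`

Start with the bonds you have to make, C9-C8 and N3-C7, and read them off the step as drawn: `C[CH:9]=[N+:6]=[N-:3].CCO[C:7]1=[CH:8]CCC1>>CCO[C@@:7]12CCC[C@@H:8]1[C@@H:9](C)[N:6]=[N:3]2`. As drawn, from left to right, this step is a 1,3-dipolar cycloaddition of a diazo compound to an alkene. What has to give way? C8-C7 drops to a single bond. C9-N6 drops to a single bond as well, and no atom leaves either molecule.

Now look at who carries what. C9 bears a methyl group and a hydrogen. N6 stands between C9 and N3, with a formal plus charge on N6 and a formal minus charge on N3. In the other molecule, C7 bears the ethoxy group, and C7 and C8 belong to a five-membered carbon ring. The drawn product carries no formal charge, and a new five-membered ring runs through C7, C8, C9, N6 and N3.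

At the saddle point the reacting atoms form a ring of five atoms. You find that saddle point and the minima on both sides by optimisation at B3LYP-D3(BJ)/def2-SVP in the gas phase, and every other level in this case is a single point on those structures. So what is open? How high is the barrier at the level of the geometry, what do the other levels give on the same structures, and how far does each stand from the geometry's own number?

From here on, energies are given in electronic energy at B3LYP-D3(BJ)/def2-SVP in the gas phase and a barrier is counted from the separated molecules, unless something else is named. The optimisation itself gives a 14.2 kcal/mol barrier in electronic energy above the separated molecules at B3LYP-D3(BJ)/def2-SVP in the gas phase. Where do you go next? Stay with the basis set of the geometry, and the calculation has a 23.0 kcal/mol barrier in electronic energy above the separated molecules at B3LYP/def2-SVP//B3LYP-D3(BJ)/def2-SVP in the gas phase. Now swap the basis set instead, and you meet a 12.9 kcal/mol barrier in electronic energy above the separated molecules at B3LYP-D3(BJ)/6-31G(d)//B3LYP-D3(BJ)/def2-SVP in the gas phase. A further swap gives a 17.0 kcal/mol barrier in electronic energy above the separated molecules at B3LYP-D3(BJ)/def2-TZVP//B3LYP-D3(BJ)/def2-SVP in the gas phase. Two other functionals remain. One keeps the basis set of the geometry and gives a 17.7 kcal/mol barrier in electronic energy above the separated molecules at ωB97X-D/def2-SVP//B3LYP-D3(BJ)/def2-SVP in the gas phase. The other comes with its own basis set and gives a 17.5 kcal/mol barrier in electronic energy above the separated molecules at M06-2X/6-311+G(d,p)//B3LYP-D3(BJ)/def2-SVP in the gas phase.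

And the far end of the step? For the optimised minima, the calculation has a -35.0 kcal/mol reaction energy in electronic energy between the separate, relaxed molecules of the two sides at B3LYP-D3(BJ)/def2-SVP in the gas phase. Walk the levels in the same order. The one you took up next gives a -26.0 kcal/mol reaction energy in electronic energy between the separate, relaxed molecules of the two sides at B3LYP/def2-SVP//B3LYP-D3(BJ)/def2-SVP in the gas phase. The two basis-set swaps give a -38.5 kcal/mol reaction energy in electronic energy between the separate, relaxed molecules of the two sides at B3LYP-D3(BJ)/6-31G(d)//B3LYP-D3(BJ)/def2-SVP in the gas phase and a -30.8 kcal/mol reaction energy in electronic energy between the separate, relaxed molecules of the two sides at B3LYP-D3(BJ)/def2-TZVP//B3LYP-D3(BJ)/def2-SVP in the gas phase. The two other functionals give a -42.2 kcal/mol reaction energy in electronic energy between the separate, relaxed molecules of the two sides at ωB97X-D/def2-SVP//B3LYP-D3(BJ)/def2-SVP in the gas phase and a -41.1 kcal/mol reaction energy in electronic energy between the separate, relaxed molecules of the two sides at M06-2X/6-311+G(d,p)//B3LYP-D3(BJ)/def2-SVP in the gas phase.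

Back to the barrier, then: how far does each single point stand from the geometry's own number? Take them in the same order. Set against B3LYP-D3(BJ)/def2-SVP, B3LYP/def2-SVP//B3LYP-D3(BJ)/def2-SVP raises the barrier, counted from the separated molecules, by 8.8 kcal/mol; both barriers are in electronic energy in the gas phase. Turning to the basis sets, set against B3LYP-D3(BJ)/def2-SVP, B3LYP-D3(BJ)/6-31G(d)//B3LYP-D3(BJ)/def2-SVP lowers the barrier, counted from the separated molecules, by 1.3 kcal/mol; both barriers are in electronic energy in the gas phase. Then, set against B3LYP-D3(BJ)/def2-SVP, B3LYP-D3(BJ)/def2-TZVP//B3LYP-D3(BJ)/def2-SVP raises the barrier, counted from the separated molecules, by 2.8 kcal/mol; both barriers are in electronic energy in the gas phase. For the other two functionals, set against B3LYP-D3(BJ)/def2-SVP, ωB97X-D/def2-SVP//B3LYP-D3(BJ)/def2-SVP raises the barrier, counted from the separated molecules, by 3.5 kcal/mol; both barriers are in electronic energy in the gas phase. And for the final level, set against B3LYP-D3(BJ)/def2-SVP, M06-2X/6-311+G(d,p)//B3LYP-D3(BJ)/def2-SVP raises the barrier, counted from the separated molecules, by 3.3 kcal/mol; both barriers are in electronic energy in the gas phase.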